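The question is which bonds change in the step `C/[N+:2]([CH2-:9])=[CH:8]/C#N.C[CH:6]=[CH2:5]>>C[N:2]1[CH2:9][C@H:6](C)[CH2:5][C@@H:8]1C#N` and how high its barrier is.

Two bonds have to be made, C8-C5 and C9-C6, and no bond has to break outright; C5-C6 drops to a single bond. The ylide `[CH2-:9]/[N+:2](C)=[CH:8]\C#N` has a formal positive charge on N2, which bears a methyl group, the methylene end C9 with its formal negative charge, and a double bond to C8. C8 carries the cyano group and one hydrogen, so the ylide offers two carbon ends, C9 and C8, joined through N2. Its partner `[CH2:5]=[CH:6]C` offers the two carbons of its double bond: C5 is the unsubstituted methylene end, and C6 carries the methyl group. Each carbon end of the ylide takes one of these carbons: C8, with the cyano group, goes to C5, and C9 goes to C6.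

The product `C[C@@H:6]1[CH2:5][C@H:8](C#N)[N:2](C)[CH2:9]1` is a saturated ring of five atoms, one nitrogen and four carbons. Read round that ring, the atoms run N2, C9, C6, C5, C8 and back to N2, so the methyl group on C6 and the cyano group on C8 stand on ring carbons with C5 between them. N2 keeps its methyl group and has three single bonds with no formal charge, and C9 carries no formal charge either. The nitrogen-carbon double bond of the ylide has become a single bond in the product. C6 and C8 are both stereocentres in the product, and each comes from a carbon of a double bond. The cyano group and both methyl groups take no part in the bond changes as drawn, and every atom of both partners ends up in the product. Both new bonds arise in the same step, through one transition state of exo shape. What remains is the height of that saddle point.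

Energies are electronic, at B3LYP-D3(BJ)/def2-SVP; the barrier is counted from the complex of the two partners; each number in a solvent rests on single points at the gas-phase geometries and is set against the gas phase; 0.5 kcal/mol or less counts as about the same. The calculation finds a barrier of 6.4 kcal/mol in the gas phase for this step. For acetonitrile, the conductor-like model raises the barrier by 1.3 kcal/mol; SMD raises it by 1.5 kcal/mol. For toluene, the conductor-like model raises the barrier by 0.7 kcal/mol; SMD raises it by 0.8 kcal/mol. Of the two solvents in the conductor-like model, acetonitrile gives the higher barrier, by 0.6 kcal/mol. The charges are IAO charges. The labelled atoms are N2, C9 and C8 of the ylide and C5 and C6 of its partner; C8-C5 and C9-C6 form at them, and C5-C6 drops to a single bond. The labelled atoms bear 0.15 e less charge, whatever its sign, at the transition state than at the reactant end of the path. Of every 100 steps computed alike whose labelled atoms bear over 0.10 e less charge, signs aside, at the transition state, acetonitrile in the conductor-like model lowers the barrier in 31, leaves it about the same in 37 and raises it in 32: this step is one of the 32 with the higher barrier; in SMD acetonitrile raises this step's barrier.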